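Notes to self on one step: `[CH:4]#[N+:5][S-:1].C=CC(=O)[CH:7]=[CH2:2]>>C=CC(=O)[C@H:7]1[CH:4]=[N:5][S:1][CH2:2]1`.

At first sight the forecaster pictured a linear dipole with carbon at one terminus and sulfur at the other, adding across one vinyl group of a divinyl ketone.

As drawn, from left to right, this step is a 1,3-dipolar cycloaddition of a nitrile sulfide to an alkene.

Partner A is `[CH:4]#[N+:5][S-:1]`, which bears S1, C4 and N5, and partner B is `C=CC(=O)[CH:7]=[CH2:2]`, which bears C2 and C7.

First, what the drawing alone gives. Partner A is a chain of three heavy atoms, C4, N5 and S1, with a formal plus on N5 and a formal minus on S1. Partner B has two vinyl groups on one carbonyl carbon. Only one of them reacts: C2 is its terminal methylene, and C7 is its internal carbon, bonded to the carbonyl carbon. Two bonds form, C4-C7 and S1-C2. C7-C2 drops to a single bond. C4-N5 is drawn triple in partner A and double in the product. The product as drawn holds a five-membered ring, and the carbonyl and the second vinyl group stay outside it, untouched.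

Now the forecaster's reasoning. The forecaster argued that the ketone would draw electron density out of the alkene. It reasoned that the carbonyl would stay conjugated with the reacting double bond and would keep that alkene electron-poor. It expected the main interaction to run from the filled orbital of the dipole into the empty orbital of the enone. The forecaster judged the dipole fragile and high in energy, and it expected ready reaction with such a partner.

For the geometry, the forecaster reasoned that large sulfur with its long bonds should keep S1-C2 noticeably longer than C4-C7 at the transition state. It expected the carbon-carbon bond to be the more advanced of the two and S1-C2 to trail. The forecaster thought both distances would stay far from their final values. It reasoned that the alkene would have only begun to pyramidalize. It concluded that a strongly exothermic ring closure should pass through an early transition state.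

On to the energies. The level is B3LYP-D3(BJ)/def2-TZVP//B3LYP-D3(BJ)/def2-SVP in the gas phase and the energies are given in electronic energy, unless something else is named; a barrier is counted from the complex of the two partners.

The step as a whole comes to a reaction energy of -37.8 kcal/mol in electronic energy between the minima at the two ends of the path at B3LYP-D3(BJ)/def2-TZVP//B3LYP-D3(BJ)/def2-SVP in the gas phase. As for the profile between those ends, the path has a single stage.

How high is the saddle point? On the geometries optimised at B3LYP-D3(BJ)/def2-SVP, the saddle point's and those of the minima on both sides, the barrier in electronic energy above the complex of the two partners in the gas phase comes to 6.6 kcal/mol at B3LYP-D3(BJ)/def2-SVP, 6.5 kcal/mol at B3LYP-D3(BJ)/6-31G(d), 8.9 kcal/mol at ωB97M-V/def2-TZVP, 10.0 kcal/mol at ωB97X-D/def2-TZVP and 7.0 kcal/mol at B3LYP-D3(BJ)/def2-TZVP. The blind forecast of 9.5 kcal/mol for the barrier in electronic energy above the complex of the two partners at B3LYP-D3(BJ)/def2-TZVP//B3LYP-D3(BJ)/def2-SVP in the gas phase was 2.5 kcal/mol too high.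

What does reaching that saddle point cost each partner? The electronic distortion energy of partner B at B3LYP-D3(BJ)/def2-SVP in the gas phase, 3.5 kcal/mol, is smaller than that of partner A, 12.6 kcal/mol. Set against that cost comes an electronic interaction energy of -15.3 kcal/mol between the two distorted partners at the transition state at B3LYP-D3(BJ)/def2-SVP in the gas phase.

Time for the geometry, carbon side first. The optimised saddle point has a C4-C7 distance of 2.34 Å at the transition state, on the way to a C4-C7 distance of 1.53 Å at the product end of the path. The blind forecast of 2.25 Å for C4-C7 at the transition state was 0.09 Å too short, which counts as a hit.

The sulfur side of the ring-to-be has an S1-C2 distance of 2.62 Å, on the way to an S1-C2 distance of 1.86 Å at the product end of the path. The blind forecast of 2.55 Å for S1-C2 at the transition state was 0.07 Å too short, which counts as a hit.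

Now the electrons: bond orders are Wiberg bond orders in the IAO basis and charges are IAO charges, at B3LYP-D3(BJ)/def2-SVP. Partner A has given up 0.09 e of charge at the transition state, and partner B has taken up 0.09 e of charge at the transition state. The sulfur terminus comes with S1 with a charge of -0.07 e at the reactant end of the path and S1 with a charge of 0.09 e at the transition state. Its carbon partner comes with C2 with a charge of -0.20 e at the reactant end of the path and C2 with a charge of -0.25 e at the transition state.

How far have the bonds come at the saddle point? The two new bonds stand at a C4-C7 bond order of 0.23 and an S1-C2 bond order of 0.31. The multiple bonds of the partners carry a C4-N5 bond order of 2.26 and a C7-C2 bond order of 1.59. In terms of progress, C4-C7 stands at 24% of its change in bond order, and S1-C2 stands at 30% of its change in bond order. By this measure, the blind forecast that C4-C7 would be the more advanced bond does not hold: S1-C2 is ahead. The two forming bonds have made 27% of their change in bond order on average. The blind forecast that the transition state would be early holds: the saddle point is early. With the geometries unchanged, a better level, ωB97M-V/def2-TZVP, gives this step a reaction energy of -47.5 kcal/mol.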